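The trifluoromethyl member: `[Cl:9][C:4][Cl:3].CC(C)(C(F)(F)F)[C:2]#[CH:1]>>CC(C)(C(F)(F)F)[C:2]1=[CH:1][C:4]1([Cl:9])[Cl:3]`

The ethoxycarbonyl member: `[Cl:9][C:4][Cl:3].CCOC(=O)C(C)(C)[C:2]#[CH:1]>>CCOC(=O)C(C)(C)[C:2]1=[CH:1][C:4]1([Cl:9])[Cl:3]`

The pair shown is made of two reactions of a single class: from left to right as drawn, an addition of a singlet carbene to an alkyne (a cyclopropene forms) each time.

Both members have the same carbene on the left-hand side: C4, carrying Cl3 and Cl9 and nothing else. Beside it, as a separate molecule, stands a terminal alkyne, with the hydrogen on C1 and, on C2, a saturated carbon that has two methyl groups. The right-hand side of each reaction is one molecule, a cyclopropene, its three-membered ring made of C1, C2 and C4. Two bonds form, the same in both members: C4-C1 and C4-C2. Neither is there on the left. C1-C2 is drawn as a triple bond on the left and as the ring double bond on the right, so one of its bonds is gone.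

Now the one group that changes. The trifluoromethyl member has a trifluoromethyl group on that saturated carbon; the ethoxycarbonyl member has, in the same place, an ethoxycarbonyl group, an ethyl ester attached through its carbonyl carbon. On both sides of each reaction the group sits on the saturated carbon bonded to C2. Its attachment atom stands two bonds from C2, with that carbon in between.

Which member has the lower, that is the more negative, reaction energy is said only for differences above 1.0 kcal/mol; only the medium changes; the reaction energies stay electronic and at B3LYP-D3(BJ)/def2-SVP; for both members the reaction energy is taken between the separate, relaxed molecules of the two sides, right-hand side less left-hand side; structures are not part of the comparison: reactants and products are the gas-phase ones in both media.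

In the gas phase the trifluoromethyl member shows a reaction energy of -74.4 kcal/mol, the ethoxycarbonyl member one of -75.3 kcal/mol: too close to call, the difference being 0.9 kcal/mol.

For the reaction energy in a conductor-like polarizable continuum model of acetonitrile the calculation returns -73.3 kcal/mol for the trifluoromethyl member and -74.4 kcal/mol for the ethoxycarbonyl member, so that the ethoxycarbonyl member lies 1.1 kcal/mol lower.

On paper, the ethoxycarbonyl member's reaction forwards and the trifluoromethyl member's backwards add up to an exchange, whose energy is the ethoxycarbonyl member's reaction energy less the trifluoromethyl member's.

From the gas phase to the conductor-like model of acetonitrile, +1.1 kcal/mol is the shift of the trifluoromethyl member's reaction energy and +0.9 kcal/mol that of the ethoxycarbonyl member's: the difference goes from -0.9 kcal/mol to -1.1 kcal/mol, a change of 0.2 kcal/mol.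

From 135 reactions of this class 177 pairs were formed and counted: the median sizes are 0.4 kcal/mol for the shift of a reaction energy and 0.3 kcal/mol for the change of a difference; in eight pairs out of ten the change stays at 0.7 kcal/mol or less; a lower member can be named in the gas phase in 79 pairs: in the conductor-like model of acetonitrile the same member is lower in 67, the other in none, and the call is too close in 12; this pair was itself counted.

On a further pair from this class, the difference in the gas phase serves as the estimate in the conductor-like model of acetonitrile, to within 0.7 kcal/mol eight times out of ten; in 67 of the 79 ranked pairs the lower member stays the same; for a single reaction energy the median shift is 0.4 kcal/mol, above the difference's 0.3 kcal/mol yet under two times that; the 0.7 kcal/mol reflects how the differences scatter, not how accurate the continuum model is.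

Held against that rule, this pair's difference changes by 0.2 kcal/mol, within the rule's 0.7 kcal/mol; in the gas phase no lower member can be named, while in the conductor-like model of acetonitrile the ethoxycarbonyl member lies lower.

How often such an estimate holds was counted on some computed cases of the class; for further cases it may hold less often.

On the same geometries the more reliable ωB97M-V/def2-TZVP gives gas-phase reaction energies of -68.4 kcal/mol for the trifluoromethyl member and -68.6 kcal/mol for the ethoxycarbonyl member.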